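What could a forecaster see here, and what not? It could see two structures and the list of bonds that change; it could see no energy, no length and no charge. Partner A is `C=C[CH:7]([CH3:8])[NH2:4]`, which bears N4, C7, C8 and H4, and partner B is `[O:3]=[CH:2]O`, which bears C2 and O3. In partner A, C7 carries N4, the methyl carbon C8 and a vinyl group. In partner B, C2 carries O3 as its carbonyl oxygen and also a hydroxyl group. The drawing asks for four changes of connection: C2-C8 forms, O3-H4 forms, C8-C7 breaks and H4-N4 breaks. C7-N4 rises to a double bond, and C2-O3 drops to a single bond. The reacting atoms C2, O3, H4, N4, C7 and C8 form a ring of six atoms at the transition state.

From those drawings alone, what would a careful reader conclude? The forecaster reasoned that this would be a double group transfer, with a methyl travelling in place of a hydrogen. It reasoned that the methyl carbon would have to pass between two partners with two long partial bonds. The forecaster argued that carbon would offer no low-lying orbital to make such bridging cheap. It thought that the conjugated imine and the hydrogen arriving at O3 would help a little, but it judged that giving up the carbon-oxygen double bond of the acid would work against them. The forecaster concluded that the transfer of the methyl would carry the main cost, and it guessed a figure for the barrier. For the geometry, the forecaster reasoned that neither partner would be the preferred home of the methyl, so the two partial bonds around C8 should be nearly symmetric. It guessed one shared length for C2-C8 and C8-C7. The forecaster concluded that, with both carbon bonds partly made and partly broken, the transition state would lie in the middle of the path.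

All of that needs testing, one item at a time, and the energies need a frame. What follows is electronic energy at ωB97M-V/def2-TZVP on geometries from B3LYP-D3(BJ)/def2-SVP in the gas phase wherever nothing else is named, with each barrier counted from the separated molecules. Does the step as a whole pay for itself? The calculation arrives at a 15.6 kcal/mol reaction energy in electronic energy between the separate, relaxed molecules of the two sides at ωB97M-V/def2-TZVP//B3LYP-D3(BJ)/def2-SVP in the gas phase.

Next comes the climb, and the sceptic's question is what it is made of. The 83.7 kcal/mol of electronic energy to distort partner A, the 18.0 kcal/mol of electronic energy to distort partner B and the electronic interaction energy of -35.5 kcal/mol between them add up to the barrier of 66.2 kcal/mol in electronic energy above the separated molecules at B3LYP-D3(BJ)/def2-SVP in the gas phase. And how high is the saddle point on the three sets of energies available? With the saddle point and the minima on both sides kept as optimised at B3LYP-D3(BJ)/def2-SVP, the barrier in electronic energy above the separated molecules in the gas phase comes to 66.2 kcal/mol at B3LYP-D3(BJ)/def2-SVP, 76.0 kcal/mol at M06-2X/def2-TZVP and 78.0 kcal/mol at ωB97M-V/def2-TZVP. The blind forecast of 62.0 kcal/mol for the barrier in electronic energy above the separated molecules at ωB97M-V/def2-TZVP//B3LYP-D3(BJ)/def2-SVP in the gas phase came out 16.0 kcal/mol too low.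

What does the saddle point look like around C8? For the forming bond, the end of the path has C2-C8 at 1.53 Å at the product end of the path, and the optimised saddle point has C2-C8 at 2.11 Å at the transition state. The forecast of 2.15 Å for C2-C8 came out 0.04 Å too long, which counts as a hit. For the breaking bond, the path starts from C8-C7 at 1.54 Å at the reactant end of the path and the saddle point stands at C8-C7 at 2.54 Å at the transition state. The forecast of 2.15 Å for C8-C7 came out 0.39 Å too short. And what of the travelling hydrogen? Around H4, the same structure has H4-N4 at 1.10 Å and O3-H4 at 1.42 Å.

Lengths are one measure, and the electrons need another. Charges are IAO charges and bond orders are Wiberg bond orders in the IAO basis, at B3LYP-D3(BJ)/def2-SVP. Which way does charge go, and what do the orbitals say about it? The gap from the HOMO of partner B to the LUMO of partner A at B3LYP-D3(BJ)/def2-SVP, 8.4 eV, is larger than the gap from the HOMO of partner A to the LUMO of partner B at B3LYP-D3(BJ)/def2-SVP, 6.4 eV. In the computed structure, partner A has given up 0.24 e of charge at the transition state, and partner B has taken up 0.24 e of charge at the transition state. At the carbon in transit, the path starts with a charge of -0.40 e on C8 at the reactant end of the path and reaches a charge of -0.56 e on C8 at the transition state.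

What remains is the position of the saddle point on the path, and that asks how far each bond has come. The two bonds that keep their atoms joined throughout show a C7-N4 bond order of 1.50 and a C2-O3 bond order of 1.41. Around C8, C2-C8 stands at 49% of its change in bond order, and C8-C7 stands at 76% of its change in bond order. Around H4, H4-N4 stands at 31% of its change in bond order, and O3-H4 stands at 28% of its change in bond order. On average the four forming and breaking bonds stand at 46% of their change in bond order. The blind forecast that the transition state would be central holds: the saddle point is central.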